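The question is what the barrier of the step `C/[CH:5]=[CH:8]/[CH:2]=[CH2:9].O=C1C=C(Br)C(=O)[CH:3]=[CH:6]1>>C[C@@H:5]1[CH:8]=[CH:2][CH2:9][C@H:3]2C(=O)C(Br)=CC(=O)[C@@H:6]12` amounts to, and which numbers one saddle point can carry.

Two bonds have to be made, C9-C3 and C5-C6, and none is broken outright. C9-C2, C8-C5 and C3-C6 each drop to a single bond, and C2-C8 rises to a double bond. The atoms C9, C2, C8, C5, C6 and C3 close a new ring of six, with the methyl group on C5, and the ring double bond that carries the bromine stays as drawn. As drawn, from left to right, this step is a Diels-Alder reaction. In the calculation the reacting atoms at the saddle point form a ring of six, and the shape is exo.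

How high is that saddle point? From which zero is its height counted? What becomes of the number when the energy method changes on the same geometries? And where does the step end?

The convention comes first: unless something else is named, an energy here is an electronic energy at ωB97M-V/def2-TZVP on geometries from B3LYP-D3(BJ)/def2-SVP in the gas phase, and a barrier is counted from the separated molecules. The saddle point of this step then stands at a 14.0 kcal/mol barrier in electronic energy above the separated molecules at ωB97M-V/def2-TZVP//B3LYP-D3(BJ)/def2-SVP in the gas phase.

The separated molecules are one zero. The two partners also form a complex, a minimum at the reactant end of the path, and that minimum is a zero of its own. Taken from this complex, the same saddle point carries an 18.6 kcal/mol barrier in electronic energy above the complex of the two partners at ωB97M-V/def2-TZVP//B3LYP-D3(BJ)/def2-SVP in the gas phase. The geometry's own level separates the two zeros as well. Counted from the complex of the two partners the barrier in electronic energy at B3LYP-D3(BJ)/def2-SVP in the gas phase is 8.3 kcal/mol higher than counted from the separated molecules. One caution: in a basis of this size each partner borrows the other's basis functions once the two are close, which lowers the complex and the transition state by a few kcal/mol against the separated molecules (basis-set superposition).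

Now the energy method changes while the structures stay. One set of structures, the saddle point and the minima on both sides as optimised at B3LYP-D3(BJ)/def2-SVP, gives a barrier in electronic energy above the separated molecules in the gas phase of 6.6 kcal/mol at B3LYP-D3(BJ)/def2-SVP, 9.6 kcal/mol at M06-2X/6-31G(d), 14.8 kcal/mol at ωB97X-D/def2-TZVP and 14.0 kcal/mol at ωB97M-V/def2-TZVP. How far does each of two methods move the number from the geometry's own level? In electronic energy in the gas phase, the change from B3LYP-D3(BJ)/def2-SVP to M06-2X/6-31G(d)//B3LYP-D3(BJ)/def2-SVP raises the barrier, counted from the separated molecules, by 3.0 kcal/mol. In electronic energy in the gas phase, the change from B3LYP-D3(BJ)/def2-SVP to ωB97X-D/def2-TZVP//B3LYP-D3(BJ)/def2-SVP raises the barrier, counted from the separated molecules, by 8.2 kcal/mol.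

Last comes the end of the path, the product with its new ring. The step has a -32.8 kcal/mol reaction energy in electronic energy between the minima at the two ends of the path at B3LYP-D3(BJ)/def2-SVP in the gas phase. The path closes with a -39.0 kcal/mol reaction energy in electronic energy between the minima at the two ends of the path at ωB97M-V/def2-TZVP//B3LYP-D3(BJ)/def2-SVP in the gas phase.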